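`N#CC[C:2]1=[C:7](C(F)(F)F)[CH2:9][O:1][C:3](=O)[CH2:5]1`

Draw the two six-membered lactones side by side and they differ at one ring carbon. Each ring runs O1, C3, C5, C2, C7, C9 and back to O1, with C3 as the carbonyl carbon and a double bond between C2 and C7. C7 carries the trifluoromethyl group in both. C2 carries a cyanomethyl group in `N#CC[C:2]1=[C:7](C(F)(F)F)[CH2:9][O:1][C:3](=O)[CH2:5]1` and a 3-pyridyl group in `O=[C:3]1[CH2:5][C:2](c2cccnc2)=[C:7](C(F)(F)F)[CH2:9][O:1]1`. The step sheds carbon dioxide: C5-C3 and C9-O1 break, and C3 leaves with O1 and its carbonyl oxygen. C5-C2, C7-C9 and C3-O1 rise to double bonds, while C2-C7 drops to a single bond. The varied group stands on C2, an atom that changes its bonds in this step, with C5 and C7 as its ring neighbours.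

The forecaster reasoned that the 3-pyridyl ring would extend conjugation over the developing diene. It reasoned that this would stabilize the delocalized transition state somewhat more than the reactant. The cyanomethyl group was thought to be unconjugated with C2 and to offer only weak help to the forming bond. The forecaster expected the 3-pyridyl member to have the lower barrier and guessed the size of the gap as well.

What follows is electronic energy at ωB97M-V/def2-TZVP on geometries from B3LYP-D3(BJ)/def2-SVP in the gas phase wherever nothing else is named, with each barrier counted from the reactant at its lowest located minimum. Now the order of the two barriers. The blind forecast that the 3-pyridyl member would have the lower barrier holds: the barrier in electronic energy above the reactant at its lowest located minimum at ωB97M-V/def2-TZVP//B3LYP-D3(BJ)/def2-SVP in the gas phase for the 3-pyridyl member, 44.0 kcal/mol, is lower than that for the cyanomethyl member, 45.6 kcal/mol. As for the size of the gap, the blind forecast of 1.5 kcal/mol for the gap by which the 3-pyridyl member would lie below the other, both barriers taken in electronic energy above the reactant at its lowest located minimum at ωB97M-V/def2-TZVP//B3LYP-D3(BJ)/def2-SVP in the gas phase, came out 0.1 kcal/mol too small, which counts as a hit. In the calculation, the barrier in electronic energy above the reactant at its lowest located minimum at ωB97M-V/def2-TZVP//B3LYP-D3(BJ)/def2-SVP in the gas phase of the 3-pyridyl member lies 1.6 kcal/mol below that of the cyanomethyl member.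

Bond orders are Wiberg bond orders in the IAO basis, at B3LYP-D3(BJ)/def2-SVP. The bond to ask about next is C5-C3, on C5, the ring neighbour of C2. The share of its change in bond order that C5-C3 has made at the transition state of the cyanomethyl member, 42%, is larger than that at the transition state of the 3-pyridyl member, 36%. The other bond that breaks is C9-O1. At the transition state of the cyanomethyl member, C5-C3 is less advanced than C9-O1, and at the transition state of the 3-pyridyl member, C9-O1 is further along than C5-C3. The two members are about the same in the mean share of their change in bond order that the two breaking bonds have made and the share of its change in bond order that C9-O1 has made, all at the transition state. On how evenly the bonds change, the synchronicity at the transition state of the 3-pyridyl member, 0.67, is smaller than that at the transition state of the cyanomethyl member, 0.78. The transition state is central in both members. For where the step ends, the reaction energy in electronic energy between the separate, relaxed molecules of the two sides at ωB97M-V/def2-TZVP//B3LYP-D3(BJ)/def2-SVP in the gas phase for the cyanomethyl member, 0.3 kcal/mol, and that for the 3-pyridyl member, 0.8 kcal/mol, are about the same. For comparison, the barrier in electronic energy above the reactant at its lowest located minimum at B3LYP-D3(BJ)/def2-SVP in the gas phase for the 3-pyridyl member, 38.3 kcal/mol, is lower than that for the cyanomethyl member, 40.3 kcal/mol.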